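`CC(C)(C)/[CH:4]=[CH:3]/[CH2:8][O:6][CH:7]=[CH2:5]`

Two bonds have to be dealt with here: C5-C4 forms and O6-C8 breaks. Four other bonds change their order in the same step. C7-O6 rises to a double bond. C8-C3 rises to a double bond. C5-C7 drops to a single bond. C3-C4 drops to a single bond. The whole change is `CC(C)(C)/[CH:4]=[CH:3]/[CH2:8][O:6][CH:7]=[CH2:5]>>CC(C)(C)[C@@H:4]([CH2:5][CH:7]=[O:6])[CH:3]=[CH2:8]`.

The starting material is `C=COC/C=C/C(C)(C)C`, labelled `CC(C)(C)/[CH:4]=[CH:3]/[CH2:8][O:6][CH:7]=[CH2:5]`, an open-chain ether with two different carbon arms on the oxygen O6. On one arm sits C7, a vinyl carbon with one hydrogen, and C5 is the methylene end of that vinyl group. On the other arm sits C8, a methylene carbon, joined to C3, an alkene carbon with one hydrogen. C4 is the outer alkene carbon of that arm, and the double bond is drawn trans. C4 carries one hydrogen and the tert-butyl group. That is the one substituent in the molecule: apart from it, the reacting carbons bear hydrogens alone. At the transition state, C5, C7, O6, C8, C3 and C4 make a ring of six atoms, in a chair shape.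

The product is `C=C[C@H](CC=O)C(C)(C)C`, labelled `CC(C)(C)[C@@H:4]([CH2:5][CH:7]=[O:6])[CH:3]=[CH2:8]`, an isomer of the starting material and an aldehyde. O6 is now the carbonyl oxygen on C7, which keeps its hydrogen. C5 is a methylene carbon between C7 and C4. C3 and C8 make up a terminal vinyl group standing on C4. The tert-butyl group stays on C4, which also keeps its hydrogen. With four different groups, C4 is a stereocentre, drawn here as one hand.

As drawn, this reaction is a Claisen-type [3,3]-sigmatropic rearrangement of an allyl vinyl or allyl aryl ether, sulfide or amine; a card of that class is counted over 55 such reactions that we have computed ourselves, each with a path that joins its two ends; all of them are computed here along the path that passes through a chair-shaped saddle point, start from a 6-substituted allyl vinyl ether, and vary in the (E) group on the end carbon of the allyl part. Energies are electronic energies at ωB97M-V/def2-TZVP//B3LYP-D3(BJ)/def2-SVP in the gas phase; a barrier counts from the minimum at the reactant end of the path. The card's median barrier is 31.7 kcal/mol, and eight of ten of its barriers lie between 31.0 kcal/mol and 32.4 kcal/mol. With each member left out in turn, the median of the others misses its barrier by 0.4 kcal/mol on the mean and comes within two kcal/mol for 100% of them. The card's estimate for this reaction, made without it, comes to 31.7 kcal/mol. Calculated, the barrier is 33.0 kcal/mol. This barrier lies over the upper end of the span in which eight of ten of the card's barriers lie. At 1.3 kcal/mol too low, the estimate's miss is larger than the card's mean error of 0.4 kcal/mol. At the saddle point, C5-C4: between 2.33 Å and 2.39 Å in eight of ten of the card's reactions, 2.37 Å by the card's estimate, 2.38 Å in the calculation; O6-C8: between 1.92 Å and 2.02 Å in eight of ten of the card's reactions, 1.97 Å by the card's estimate, 1.97 Å in the calculation. By how far its bonds have changed, this is a central transition state.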